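`FC(F)(F)[C:9]([CH:2]=[CH2:4])=[CH2:5].CCC(=O)/[CH:7]=[CH:6]/C`

Let us begin at the whiteboard with the ring of six atoms in which the bonds change: C9, C2, C4, C6, C7 and C5, taken in that sequence around the ring. We write the step out in full: `FC(F)(F)[C:9]([CH:2]=[CH2:4])=[CH2:5].CCC(=O)/[CH:7]=[CH:6]/C>>CCC(=O)[C@@H:7]1[CH2:5][C:9](C(F)(F)F)=[CH:2][CH2:4][C@H:6]1C`. The step drawn here, read from left to right, is a Diels-Alder reaction.

One molecule on the left carries the trifluoromethyl group on C9. That carbon is doubly bonded to the methylene end C5 and singly bonded to C2, and C2 in turn is doubly bonded to the methylene end C4. The other molecule has its double bond between C6 and C7, with the propanoyl group on C7 and a methyl group on C6. Reading across the arrow, C4-C6 forms and C5-C7 forms. C2-C9 rises to a double bond. C4-C2 drops to a single bond, C9-C5 drops to a single bond, and C6-C7 drops to a single bond. The drawn product is a six-membered ring that keeps the trifluoromethyl group on C9, with the propanoyl and methyl groups on the neighbouring carbons C7 and C6. The saddle point we are discussing is endo, with the propanoyl group as its reference group, and that group's carbonyl is s-cis to the reacting C6-C7 double bond.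

What do we mean when we say "the barrier" of this saddle point? How high is it, in the terms we settle on now? And how far does the figure move when we keep the same geometries and change the method?

Let us fix those terms: here the level is ωB97M-V/def2-TZVP//B3LYP-D3(BJ)/def2-SVP in the gas phase, energies are told in electronic energy and a barrier is measured from the separated molecules, save where something else is named. The climb comes out as a 15.8 kcal/mol barrier above the separated molecules, in electronic energy at ωB97M-V/def2-TZVP//B3LYP-D3(BJ)/def2-SVP in the gas phase.

What does the same saddle point give with the other methods? On the geometries optimised at B3LYP-D3(BJ)/def2-SVP, the saddle point's and those of the minima on both sides, the barrier in electronic energy above the separated molecules in the gas phase comes to 8.7 kcal/mol at B3LYP-D3(BJ)/def2-SVP, 11.4 kcal/mol at M06-2X/6-31G(d), 13.1 kcal/mol at ωB97X-D/def2-SVP, 17.4 kcal/mol at ωB97X-D/def2-TZVP and 15.8 kcal/mol at ωB97M-V/def2-TZVP. We write the differences beside these values, one line at a time. On the top line, in electronic energy in the gas phase, the change from B3LYP-D3(BJ)/def2-SVP to M06-2X/6-31G(d)//B3LYP-D3(BJ)/def2-SVP raises the barrier, counted from the separated molecules, by 2.7 kcal/mol. On the next line, in electronic energy in the gas phase, the change from B3LYP-D3(BJ)/def2-SVP to ωB97X-D/def2-SVP//B3LYP-D3(BJ)/def2-SVP raises the barrier, counted from the separated molecules, by 4.4 kcal/mol. On the third line, in electronic energy in the gas phase, the change from B3LYP-D3(BJ)/def2-SVP to ωB97X-D/def2-TZVP//B3LYP-D3(BJ)/def2-SVP raises the barrier, counted from the separated molecules, by 8.7 kcal/mol.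

Four further lines go on the board. On one line, the barrier, counted from the separated molecules, moves by 0.0 kcal/mol on the way from the gas phase into a conductor-like polarizable continuum model of acetonitrile, at B3LYP-D3(BJ)/def2-SVP, in electronic energy: the two values count as about the same. On the line below, the barrier, counted from the separated molecules, moves by 0.0 kcal/mol on the way from the gas phase into the SMD (solvation model based on density) continuum model of acetonitrile, at B3LYP-D3(BJ)/def2-SVP, in electronic energy: the two values count as about the same. Then we add that the barrier, counted from the separated molecules, moves by 0.1 kcal/mol on the way from the gas phase into a conductor-like polarizable continuum model of toluene, at B3LYP-D3(BJ)/def2-SVP, in electronic energy: the two values count as about the same. At the bottom of the board, the barrier, counted from the separated molecules, moves by 0.8 kcal/mol on the way from the gas phase into the SMD (solvation model based on density) continuum model of toluene, at B3LYP-D3(BJ)/def2-SVP, in electronic energy: the two values count as about the same.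

That leaves the end of the path, where the new ring stands closed. The step shows a -40.7 kcal/mol reaction energy between the minima at the two ends of the path, in electronic energy at B3LYP-D3(BJ)/def2-SVP in the gas phase. It also shows a -43.6 kcal/mol reaction energy between the minima at the two ends of the path, in electronic energy at ωB97M-V/def2-TZVP//B3LYP-D3(BJ)/def2-SVP in the gas phase.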